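How high is the barrier of `n1c2c(nc(O)c1O)cc([N+](=O)[O-])c[n:3]2.[Cl:8][CH2:2]C(=O)NC>>c1(nc2c([n+:3]([CH2:2]C(NC)=O)cc([N+](=O)[O-])c2)nc1O)O.[Cl-:8]`, and how long are the two changing bonds at its transition state?

On seeing these structures, the forecaster thought that the lone pair of N3 would attack C2 from the back as chloride left. Let us read the drawing together for a moment. C2 is the methylene carbon between the amide carbonyl and Cl8. In the product N3 carries a positive formal charge and chloride stands alone as an anion. Two bonds change: N3-C2 forms and C2-Cl8 breaks.

Now back to the reasoning from the structures alone. The forecaster reasoned that two neutral partners would turn into a cation and an anion. It thought that only the attraction between the departing chloride and the ring would ease that separation of charge. It also reasoned that the nitro group and the fused ring with its two extra ring nitrogens would drain electron density from the ring, and that N3 would be a poor nucleophile. That should raise the barrier. On the other partner, the forecaster expected the neighbouring carbonyl to activate C2. These effects should trim the barrier, but the forecaster judged that they would not outweigh the cost of separating charge.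

For the geometry, it expected the weak nucleophile and the separation of charge to make the transition state late. The forecaster pictured C2-Cl8 stretched well beyond its normal length, and it pictured N3-C2 fairly short but clearly longer than the final bond.

Now for what the calculation says.

In kind, the step is a displacement of halide from an alkyl halide by a pyridine-type nitrogen.

The coordinates and energies stem from the neural network potential OrbMol v2.

Throughout, gas-phase electronic energy is meant, counted from the complex of the two partners, save where noted.

Let me take your barrier question now. For this step the calculation arrives at a 40.2 kcal/mol barrier. The blind guess of 35.0 kcal/mol for the barrier proved 5.2 kcal/mol too low. The path was followed from a single initial conformer.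

On to your question about the bonds. Here, charges and Wiberg bond orders are from GFN2-xTB. The saddle point carries a bond order of 0.46 for N3-C2 at the transition state and a bond order of 0.40 for C2-Cl8. As for the two partners, the substrate has given up charge at the saddle point, and the chloroacetamide has taken up charge at the saddle point.

Take the breaking bond. In the reactant the chlorine sits on C2, with C2-Cl8 of length 1.78 Å in the path's first minimum. The saddle point shows C2-Cl8 of length 2.41 Å at the transition state. The guess of 2.42 Å for C2-Cl8 proved 0.01 Å too long.

The new bond remains. In the product N3 is bonded to C2, with N3-C2 measuring 1.48 Å at the product end. Its counterpart at the transition state is an N3-C2 distance of 1.89 Å at the transition state. The forecast of 1.95 Å for N3-C2 ended up 0.06 Å too long. The potential imitates ωB97M-V/def2-TZVPD.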